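What does this one step cost the molecule, and where does it finish?

Here is the step as drawn: `[C@@]1(Cc2[c:6]c(N(C(CC(C)C)=O)C[CH:3]=[CH2:7])ccc2O)(C)[C@H](CC[C@]2(C)C(=CCC[C@@H]12)C)C>>C[C@H]1CC[C@]2(C)C(C)=CCC[C@H]2[C@]1(C)Cc1c(O)ccc2N(C[CH:3][CH2:7][c:6]21)C(CC(C)C)=O`

The change drawn is an attack of an aryl radical on an allyl group that makes a six-membered ring.

Going through the left side for my own use. C6 is the ring carbon with the unpaired electron. One neighbour of C6 carries the nitrogen; the other carries the methylene link to the fused bicyclic part. The hydroxyl group stands on the ring carbon next to that link. Besides the ring, the nitrogen bears two groups: the amide carbonyl with its isobutyl tail, and the allyl group, whose inner carbon is C3 and whose terminal methylene is C7.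

Now the right side. One new bond appears, C7-C6, and nothing breaks as drawn. C7-C3 turns into a single bond. C3 carries the unpaired electron in the product, and C7 is a ring methylene attached to C6.

Two questions on the geometry. How close are C7 and C6 at the saddle? And how far has C7-C3 stretched there? The allyl double bond gives the reference: C7-C3 measuring 1.32 Å at the reactant end of the path. The saddle point has C7-C6 of length 2.29 Å at the transition state and C7-C3 measuring 1.35 Å in the transition state. For comparison, the new ring has C7-C6 measuring 1.51 Å at the product end, with C7-C3 of length 1.49 Å at the end of the path.

Then the cost. OrbMol v2 (a neural network potential) provided both geometries and energies. On the energies: values are gas-phase free energy (Grimme's treatment of low modes, 298 K, 1 atm), measured from the path's first minimum. In the calculation, the closure faces a barrier that comes to 10.7 kcal/mol. And where does it finish? Computed, the step comes out with a -27.7 kcal/mol reaction energy from the first minimum to the last. The path began from one starting conformer. The potential imitates ωB97M-V in def2-TZVPD.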